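The forecaster had the drawn structures and the bonds that change, and it had no number from any calculation. As drawn, from left to right, this step is a [2+2] cycloaddition of two ketenes to a cyclobutane-1,3-dione. Partner A is `O=[C:6]=[CH:1]C(F)(F)F`, which bears C1 and C6, and partner B is `C[C:8](F)=[C:3]=O`, which bears C3 and C8. In the drawings, C1 carries a hydrogen and the trifluoromethyl group, C8 carries a methyl group and a fluorine, and C3 and C6 are the carbonyl carbons of the two ketenes. Two bonds form, C1-C3 and C6-C8. The product as drawn has a four-membered ring with its two carbonyl groups across from each other.

The forecaster reasoned that the electron flow would begin with the terminal carbon of one ketene attacking the central carbon of the other. It expected the two new bonds to form very unevenly in one kinetic step. The forecaster reasoned that C8 would be the better nucleophile of the two terminal carbons because its methyl group and fluorine should feed electron density into it, a premise that is probably mistaken, since fluorine on balance withdraws density from the carbon that bears it. The trifluoromethyl group was expected to leave C6 especially electron-poor. C6-C8 was therefore expected to form first and to stand well advanced at the transition state. The forecaster expected the trifluoromethyl group to deactivate C1 and the C1-C3 distance to stay long. For the energy, the forecaster thought that the twisting needed to close the ring would carry a moderate cost. It expected the pairing of a nucleophilic terminus with a strongly electrophilic carbon to make the barrier lower than that of unsubstituted ketenes. The forecaster judged that one bond largely made and the other barely begun would amount to a central transition state.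

The geometry comes first, and the ring bonds of the final structure give the reference: the path ends with C1-C3 at 1.55 Å at the product end of the path and C6-C8 at 1.56 Å. For the saddle region, the calculation finds C1-C3 at 1.65 Å at the transition state. The forecast of 2.55 Å for C1-C3 came out 0.90 Å too long. For the other new bond, the optimised structure has C6-C8 at 2.57 Å. The forecast of 1.95 Å for C6-C8 came out 0.62 Å too short.

The electronic description of that structure needs a convention: the bond orders are of Wiberg's kind, in the IAO basis and the charges are IAO charges, at B3LYP-D3(BJ)/def2-SVP. The two new bonds carry a bond order of 0.73 for C1-C3 at the transition state and a bond order of 0.17 for C6-C8. Expressed as progress, C1-C3 has covered 80% of the way to its product bond order, and C6-C8 has covered 19% of the way to its product bond order. The computed path has a synchronicity of 0.38 at the transition state. As for its course, along the path C1-C3 changes before C6-C8, and along the path the bonds change in one stage. On average the two forming bonds stand at 49% of their change in bond order at the transition state. The blind forecast that the transition state would be central holds: the saddle point is central. Charge passes between the two molecules as well: partner A has given up 0.34 e of charge at the transition state, and partner B has taken up 0.34 e of charge at the transition state.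

The energies remain. What follows is electronic energy at ωB97M-V/def2-TZVP on geometries from B3LYP-D3(BJ)/def2-SVP in the gas phase wherever nothing else is named, with each barrier counted from the separated molecules. The overall step has a reaction energy of -33.8 kcal/mol in electronic energy between the separate, relaxed molecules of the two sides at ωB97M-V/def2-TZVP//B3LYP-D3(BJ)/def2-SVP in the gas phase. The cost of reshaping the molecules is the next question, and the electronic distortion energy of partner A at B3LYP-D3(BJ)/def2-SVP in the gas phase, 15.4 kcal/mol, is smaller than that of partner B, 29.6 kcal/mol. Set against this distortion is an electronic interaction energy of -35.9 kcal/mol between the two distorted partners at the transition state at B3LYP-D3(BJ)/def2-SVP in the gas phase. The height of the barrier depends on the method applied. On the geometries optimised at B3LYP-D3(BJ)/def2-SVP, the saddle point's and those of the minima on both sides, the barrier in electronic energy above the separated molecules in the gas phase comes to 9.0 kcal/mol at B3LYP-D3(BJ)/def2-SVP, 13.3 kcal/mol at B3LYP/6-31G(d), 14.8 kcal/mol at B3LYP-D3(BJ)/def2-TZVP, 16.5 kcal/mol at M06-2X/def2-TZVP and 15.7 kcal/mol at ωB97M-V/def2-TZVP. The blind forecast of 23.0 kcal/mol for the barrier in electronic energy above the separated molecules at ωB97M-V/def2-TZVP//B3LYP-D3(BJ)/def2-SVP in the gas phase came out 7.3 kcal/mol too high.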